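The methyl member is drawn as `C[C@@H:7]1[CH2:10][C@@H:6]2[CH:11]=[CH:1][C@H:5]1[CH:4]=[CH:8]2>>C[CH:7]=[CH2:10].[cH:6]1[cH:11][cH:1][cH:5][cH:4][cH:8]1`, the fluoro member as `F[C@@H:7]1[CH2:10][C@H:6]2[CH:11]=[CH:1][C@@H:5]1[CH:4]=[CH:8]2>>F[CH:7]=[CH2:10].[cH:6]1[cH:11][cH:1][cH:5][cH:4][cH:8]1`. The pair shown is made of two reactions of a single class: each time, from left to right as drawn, a retro-Diels-Alder loss of an alkene from a bicyclooctadiene to an arene. The two structures differ at one place: C7 carries a methyl group in the methyl member and a fluoro group in the fluoro member. The left-hand side of each reaction is one bicyclic molecule, in which the bridgehead carbons C5 and C6 are linked by a bridge of C7 and C10 and by two bridges that hold the double bonds C11-C1 and C4-C8. The right-hand side holds two molecules: benzene, built from C6, C11, C1, C5, C4 and C8, and an alkene of C7 and C10. Two bonds are gone on the right: C6-C10 and C5-C7. C7-C10 rises to a double bond. In the ring, C6-C11, C6-C8, C1-C5 and C5-C4, single on the left, gain double-bond character, while the double bonds C11-C1 and C4-C8 become ring bonds of benzene. The changed group sits directly on an atom whose bonds change: on the left on C7, bonded to C5 and C10; on the right on C7, a carbon of the new double bond. The reaction energies compared are electronic ones, for the gas phase; lower means further towards the negative; at 1.0 kcal/mol or less apart, two reaction energies are too close to call; the same structures, those optimised at B3LYP-D3(BJ)/def2-SVP, are used at both levels; right-hand side less left-hand side, taken between the separate, relaxed molecules of the two sides: that is either member's reaction energy. At B3LYP-D3(BJ)/def2-SVP, -6.5 kcal/mol is computed as the reaction energy of the methyl member, -3.4 kcal/mol as that of the fluoro member: the methyl member is lower in reaction energy by 3.1 kcal/mol. At B3LYP-D3(BJ)/def2-TZVP the methyl member shows a reaction energy of -12.5 kcal/mol, the fluoro member one of -9.2 kcal/mol; the two differ by 3.3 kcal/mol, with the methyl member the lower. The fluoro member's reaction energy less the methyl member's equals the energy of an exchange on paper, in which the fluoro member's reaction runs forwards and the methyl member's backwards. As the level changes, the methyl member's reaction energy shifts by -6.0 kcal/mol, the fluoro member's by -5.8 kcal/mol: the difference goes from +3.1 kcal/mol to +3.3 kcal/mol, a change of 0.2 kcal/mol. For 130 counted pairs from 110 reactions of the class, this change of level shifts a reaction energy by 6.1 kcal/mol and the difference within a pair by 0.3 kcal/mol, median sizes; in eight pairs out of ten the difference changes by at most 0.8 kcal/mol; of 70 pairs with a lower member at B3LYP-D3(BJ)/def2-SVP, that member is still the lower at B3LYP-D3(BJ)/def2-TZVP in 58, the other one in none, and the call is too close in 12; this pair was itself counted for the class. For one more pair from the class, take the difference at B3LYP-D3(BJ)/def2-TZVP to be its value at B3LYP-D3(BJ)/def2-SVP: within 0.8 kcal/mol of that value eight times out of ten; the ranking is kept in 58 of 70 ranked pairs; for a single reaction energy the median shift is 6.1 kcal/mol: at least twice a difference's 0.3 kcal/mol; whether either level is right in itself, these counts do not say. Held against that rule, this pair's difference changes by 0.2 kcal/mol, within the rule's 0.8 kcal/mol; and the methyl member keeps the lower reaction energy from B3LYP-D3(BJ)/def2-SVP to B3LYP-D3(BJ)/def2-TZVP.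

How often such an estimate holds was counted on some computed cases of the class; for further cases it may hold less often.

With the geometries unchanged, a better level, ωB97M-V/def2-TZVP, gives reaction energies of -1.9 kcal/mol for the methyl member and +1.3 kcal/mol for the fluoro member.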